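The fluorine atom of `F[C:8]1=[CH:11][CH2:12][CH2:9][CH:1]=[CH:7]1` sits on C8, a carbon of one of the two ring double bonds, and C8 is bonded to C11 and C7. The ring has six members. Its two saturated carbons, C12 and C9, are bonded to each other; C12 bears H12 and C9 bears H9. The fluorine stands on neither of these carbons: C11 lies between C8 and C12, while C7 and C1 lie between C8 and C9. The partner, `[CH:6]#[CH:13]`, has a triple bond between C6 and C13. As drawn, the reaction is `F[C:8]1=[CH:11][CH2:12][CH2:9][CH:1]=[CH:7]1.[CH:6]#[CH:13]>>F[c:8]1[cH:11][cH:12][cH:9][cH:1][cH:7]1.[CH2:6]=[CH2:13]`.

As drawn, from left to right, this step is a transfer of two hydrogens from a cyclohexadiene to an alkyne, drawn as one step. H12 moves from C12 to C6 and H9 moves from C9 to C13: the bonds H12-C6 and H9-C13 form, and H12-C12 and C9-H9 break. The products are `Fc1ccccc1` and `C=C`.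

How high is the saddle point between these two ends? Which energy is meant by that height, and from which zero is it counted? In what follows, unless something else is named, barriers are counted from the separated molecules and given in electronic energy, in the gas phase, at ωB97M-V/def2-TZVP//B3LYP-D3(BJ)/def2-SVP. On that footing the calculation gives a barrier of 33.7 kcal/mol at ωB97M-V/def2-TZVP//B3LYP-D3(BJ)/def2-SVP in the gas phase, in electronic energy, above the separated molecules.

What becomes of this figure from one kind of energy to the next? Zero-point energy is the next term, and with it the saddle point stands at a barrier of 31.0 kcal/mol at ωB97M-V/def2-TZVP//B3LYP-D3(BJ)/def2-SVP in the gas phase, in electronic energy with zero-point energy, above the separated molecules. Enthalpy brings a barrier of 30.1 kcal/mol at ωB97M-V/def2-TZVP//B3LYP-D3(BJ)/def2-SVP in the gas phase, in enthalpy, above the separated molecules. Free energy comes next, with a barrier of 40.8 kcal/mol at ωB97M-V/def2-TZVP//B3LYP-D3(BJ)/def2-SVP in the gas phase, in free energy (harmonic, 1 atm), above the separated molecules. The treatment of the low modes enters with a barrier of 41.1 kcal/mol at ωB97M-V/def2-TZVP//B3LYP-D3(BJ)/def2-SVP in the gas phase, in free energy (low modes after Grimme, 1 atm), above the separated molecules.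

The standard state of a free energy for dissolved molecules is the fixed concentration at which each species is taken to stand. With that reference the harmonic treatment has a barrier of 38.9 kcal/mol at ωB97M-V/def2-TZVP//B3LYP-D3(BJ)/def2-SVP in the gas phase, in free energy (harmonic, 1 M), above the separated molecules. The low-mode treatment has a barrier of 39.2 kcal/mol at ωB97M-V/def2-TZVP//B3LYP-D3(BJ)/def2-SVP in the gas phase, in free energy (low modes after Grimme, 1 M), above the separated molecules.

Where does the count begin? The two partners can be taken apart, or as the complex that they form. With the complex as zero, the calculation arrives at a barrier of 36.1 kcal/mol at ωB97M-V/def2-TZVP//B3LYP-D3(BJ)/def2-SVP in the gas phase, in electronic energy, above the complex of the two partners. The same zero in free energy carries a barrier of 36.7 kcal/mol at ωB97M-V/def2-TZVP//B3LYP-D3(BJ)/def2-SVP in the gas phase, in free energy (harmonic, 1 M), above the complex of the two partners. Set side by side for the two zeros, counted from the complex of the two partners the barrier in electronic energy at B3LYP-D3(BJ)/def2-SVP in the gas phase is 3.4 kcal/mol higher than counted from the separated molecules. The depth of the complex is no sharp number here: in a double-zeta basis close partners borrow each other's basis functions, and that lowers both the complex and the transition state by a few kcal/mol against the separated molecules.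

Where does the step lead? The step has a -50.5 kcal/mol reaction energy at ωB97M-V/def2-TZVP//B3LYP-D3(BJ)/def2-SVP in the gas phase, in electronic energy, between the minima at the two ends of the path. The path also has a -55.4 kcal/mol reaction energy at B3LYP-D3(BJ)/def2-SVP in the gas phase, in electronic energy, between the minima at the two ends of the path.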